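`C/[CH:9]=[O+:6]/[O-:3].CC/[CH:2]=[CH:4]/[N+](=O)[O-]`

Two bonds have to be made here, C9-C2 and O3-C4, in `C/[CH:9]=[O+:6]/[O-:3].CC/[CH:2]=[CH:4]/[N+](=O)[O-]>>CC[C@H:2]1[C@@H:9](C)[O:6][O:3][C@@H:4]1[N+](=O)[O-]`. As drawn, from left to right, this step is a 1,3-dipolar cycloaddition of a carbonyl oxide to an alkene.

Reading the partners off the drawing. In `C/[CH:9]=[O+:6]/[O-:3]`, C9 carries the methyl group, one hydrogen and a double bond to O6; the formal positive charge stands on O6 and the formal negative charge on O3, which is bonded to O6 alone. In `CC/[CH:2]=[CH:4]/[N+](=O)[O-]`, the double bond joins C2, which carries the ethyl group, to C4, which carries the nitro group. C9-O6 drops to a single bond. C2-C4 drops to a single bond. Both atom pairs stay joined in `CC[C@H:2]1[C@@H:9](C)[O:6][O:3][C@@H:4]1[N+](=O)[O-]`, a five-membered ring with two neighbouring oxygens. The three atoms C9, O6 and O3 come from the carbonyl oxide, the two atoms C2 and C4 from the alkene. O6 ends up bonded to the same two atoms it started with, while O3 gains C4 as a neighbour. In the ring, O6 and O3 carry no formal charge. C2, C9 and C4 each keep one hydrogen and one substituent, and the drawing marks all three as stereocentres. No bond inside the nitro, ethyl or methyl groups changes.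

That is all the drawing gives; the rest goes by questions along the path. For these notes, unless something else is named, an energy here is an electronic energy at B3LYP-D3(BJ)/def2-SVP in the gas phase, and a barrier is counted from the complex of the two partners. Likewise, by bond order is meant the Wiberg bond order in the IAO basis, by charge the IAO charge.

Take C9-C2 and O3-C4: at 25% of the stretch of the path in which the bonds change the electronic energy at B3LYP-D3(BJ)/def2-SVP in the gas phase is 2.0 kcal/mol above the complex of the two partners, with C9-C2 at 2.37 Å (bond order 0.22), O3-C4 at 2.28 Å (0.20).

Where does the transition state lie? The transition state lies at 29% of the stretch of the path in which the bonds change.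

How high is it? The calculation gives a barrier in electronic energy above the complex of the two partners at B3LYP-D3(BJ)/def2-SVP in the gas phase that comes to 2.0 kcal/mol. Right beside it stands a barrier in electronic energy above the complex of the two partners at ωB97M-V/def2-TZVP//B3LYP-D3(BJ)/def2-SVP in the gas phase that comes to 3.8 kcal/mol.

How far have the bond changes come at the transition state? Judged by how far the bond changes have come at the transition state, 20% on average (under 40% early, over 60% late), the transition state is early; the per cent of the stretch says where it lies on the way, which is another measure. The path has a single stage.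

What do C9-C2 and O3-C4 look like past the transition state? At 76% of the stretch of the path in which the bonds change the electronic energy at B3LYP-D3(BJ)/def2-SVP in the gas phase is 21.7 kcal/mol below the complex of the two partners, with C9-C2 at 1.77 Å (bond order 0.84), O3-C4 at 1.76 Å (0.77).

Careful: the point at 76% of that stretch is not the path's end: its energy stands 30.1 kcal/mol above the minimum at the product end of the path. The whole step comes out as a reaction energy of -51.8 kcal/mol in electronic energy between the minima at the two ends of the path at B3LYP-D3(BJ)/def2-SVP in the gas phase.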